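Bonds to make and to change, by label, in `c1ccc([N-:6][N+:3]#[CH:9])cc1.C1C[C:2](=[O:4])C1>>c1ccc([N:6]2[N:3]=[CH:9][O:4][C:2]23CCC3)cc1`: C9-O4 and N6-C2 form, O4-C2 drops to a single bond, and C9-N3 is triple on the left and double on the right. The step drawn here, read from left to right, is a 1,3-dipolar cycloaddition of a nitrile imine to a carbonyl group. The left-hand molecule is a chain of three heavy atoms, C9, N3 and N6, with a phenyl group on N6. C9 is the terminal carbon and carries one hydrogen. N3, in the middle, has the formal positive charge, and N6 has the formal negative charge. The partner is cyclobutanone: its carbonyl carbon C2 is a member of the four-membered ring, and O4 is the carbonyl oxygen. The product has no formal charges. Its five-membered ring runs C2, N6, N3, C9, O4 and closes back on C2. C2 carries no hydrogen in the product: it is bonded to N6, O4 and two methylene carbons, and it is the one atom shared by the five-membered and four-membered rings. As its zero a barrier has the separated molecules; every barrier here is an electronic energy at B3LYP-D3(BJ)/def2-SVP; a solvent model enters by single points alone, on the geometries optimised in the gas phase. For this step the calculation gives a barrier of 5.8 kcal/mol in the gas phase and of 8.9 kcal/mol in a conductor-like polarizable continuum model of acetonitrile: a change of +3.1 kcal/mol. Across the 54 steps counted in this class, the shift of the barrier has +2.9 kcal/mol as its median and +1.8 kcal/mol to +4.0 kcal/mol as the span of eight in ten; this step, itself counted, lies within that span. As for a further step of this class, to get the barrier in the conductor-like model of acetonitrile, add 2.9 kcal/mol to the one in the gas phase, the margin being 1.1 kcal/mol, the span's greatest distance from the median; that margin is on the change of medium alone. On the present step 5.8 kcal/mol plus 2.9 kcal/mol comes out at 8.7 kcal/mol, while the conductor-like model of acetonitrile gives 8.9 kcal/mol; the two lie 0.2 kcal/mol apart, inside the margin; with nothing added the gap would be 3.1 kcal/mol.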